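In `COC(=O)[N-:1][N+:6](C)=[CH2:4].C[CH:9]=[CH2:5]>>COC(=O)[N:1]1[N:6](C)[CH2:4][C@@H:9](C)[CH2:5]1`, a methoxycarbonyl group sits on N1, which carries the formal negative charge, and a methyl group sits on N6, which carries the formal positive charge. As drawn, from left to right, this step is a 1,3-dipolar cycloaddition of an azomethine imine to an alkene. N1 and N6 are bonded to each other, and N6 is double-bonded to C4, an unsubstituted methylene end. The partner `[CH2:5]=[CH:9]C` is propene: its double bond joins C9, which bears a methyl group and one hydrogen, to C5, a terminal methylene. Two bonds form: C4-C9 joins the methylene end of the azomethine imine to the methyl-bearing alkene carbon, and N1-C5 joins the nitrogen bearing the methoxycarbonyl group to the terminal alkene carbon. C4-N6 drops to a single bond, and C9-C5 drops to a single bond. The new ring in the product is saturated and five-membered, the formal charges are gone from N1 and N6, and C9 is now a stereocentre. Gas phase, electronic energies, barriers from the separated molecules; the geometries come from B3LYP-D3(BJ)/def2-SVP. Between M06-2X/def2-TZVP and ωB97M-V/def2-TZVP this step's barrier moves by -0.6 kcal/mol: from 9.2 kcal/mol to 8.6 kcal/mol. The class's own record, 97 steps computed alike: a median move of -0.2 kcal/mol, eight of ten from -0.7 kcal/mol to +0.1 kcal/mol: this step lies inside that span. The class's median move is small, -0.2 kcal/mol, so it is the allowance that counts; for a next step computed alike expect the barrier at ωB97M-V/def2-TZVP within 0.5 kcal/mol of its barrier at M06-2X/def2-TZVP plus the class's median: the sum lay that near in eight of ten or more of the steps counted. Taken as it is, this step's barrier at M06-2X/def2-TZVP misses the one at ωB97M-V/def2-TZVP by 0.6 kcal/mol; with the median added the sum reads 9.0 kcal/mol and misses by 0.4 kcal/mol: within the allowance. This step is one of the 97 steps counted.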